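How high is the barrier of this step at each level of theory, if the geometries stay the same?

Start with what is drawn: `CC(C)=[C:7]=[O:8].CO[C:2](C)=[C:9]=O>>CO[C@:2]1(C)[C:7](=C(C)C)[O:8][C:9]1=O`. In the left-hand molecule, C7 carries O8 by a double bond, and its other double bond goes to a carbon with two methyl groups. In the second molecule, C9 is the same kind of carbon, with an oxygen of its own, and its neighbour C2 bears a methoxy group and a methyl group. On the right, C2-C7 and C9-O8 are new bonds, and they close a four-membered ring of C2, C7, O8 and C9. C2-C9 drops to a single bond, and C7-O8 drops to a single bond as well. The methoxy and methyl groups stay on C2, C9 is a carbonyl carbon, and C7 keeps its double bond to the carbon with two methyl groups.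

The step drawn here, read from left to right, is a [2+2] cycloaddition of two ketenes to a 4-alkylidene beta-lactone (the diketene type).

The saddle point and the minima on both sides were optimised at B3LYP-D3(BJ)/def2-SVP in gas phase. Every other level here is a single point on those geometries. What does a change of level do to the barrier of this one saddle point? How high is the barrier at each level? And what becomes of the energy between the two sides?

A word on how the energies are counted: unless something else is named, an energy here is an electronic energy at B3LYP-D3(BJ)/def2-SVP in the gas phase, and a barrier is counted from the separated molecules.

Begin with the level where only the basis set is different. In electronic energy in the gas phase, the change from B3LYP-D3(BJ)/def2-SVP to B3LYP-D3(BJ)/6-31G(d)//B3LYP-D3(BJ)/def2-SVP lowers the barrier, counted from the separated molecules, by 1.9 kcal/mol. Next take the level where the functional and the basis set are both different. In electronic energy in the gas phase, the change from B3LYP-D3(BJ)/def2-SVP to M06-2X/6-311+G(d,p)//B3LYP-D3(BJ)/def2-SVP raises the barrier, counted from the separated molecules, by 3.6 kcal/mol.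

Now the barriers themselves, in the same order. The reference for those shifts is a 12.7 kcal/mol barrier in electronic energy above the separated molecules at B3LYP-D3(BJ)/def2-SVP in the gas phase. Beside it stands a 10.8 kcal/mol barrier in electronic energy above the separated molecules at B3LYP-D3(BJ)/6-31G(d)//B3LYP-D3(BJ)/def2-SVP in the gas phase. Then comes a 16.3 kcal/mol barrier in electronic energy above the separated molecules at M06-2X/6-311+G(d,p)//B3LYP-D3(BJ)/def2-SVP in the gas phase. One more level remains, with another functional on the basis set of the optimisation. The single point there gives an 11.6 kcal/mol barrier in electronic energy above the separated molecules at PBE0-D3(BJ)/def2-SVP//B3LYP-D3(BJ)/def2-SVP in the gas phase.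

Now the two sides of the step, with the ring formed on the right. The calculation starts from a reaction energy of -44.0 kcal/mol in electronic energy between the separate, relaxed molecules of the two sides at B3LYP-D3(BJ)/def2-SVP in the gas phase. Beside it stands a reaction energy of -45.3 kcal/mol in electronic energy between the separate, relaxed molecules of the two sides at B3LYP-D3(BJ)/6-31G(d)//B3LYP-D3(BJ)/def2-SVP in the gas phase. Then comes a reaction energy of -43.9 kcal/mol in electronic energy between the separate, relaxed molecules of the two sides at M06-2X/6-311+G(d,p)//B3LYP-D3(BJ)/def2-SVP in the gas phase. The remaining single point gives a reaction energy of -51.8 kcal/mol in electronic energy between the separate, relaxed molecules of the two sides at PBE0-D3(BJ)/def2-SVP//B3LYP-D3(BJ)/def2-SVP in the gas phase.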